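I begin at the reactant end, with the two structures and nothing else: `CC(C)(C)[N+:8](=[CH2:2])[O-:7].C[C:3]#[C:9]C(F)(F)F>>CC(C)(C)[N:8]1[CH2:2][C:3](C)=[C:9](C(F)(F)F)[O:7]1`. The step drawn here, read from left to right, is a 1,3-dipolar cycloaddition of a nitrone to an alkyne.

I read the left side. In the first molecule, N8 carries the tert-butyl group and a formal positive charge. C2 is a methylene end, double-bonded to N8. O7 is single-bonded to N8 and carries a formal negative charge. In the second molecule, C3 and C9 share a triple bond. C3 carries a methyl group, and C9 carries the trifluoromethyl group.

Now I read the right side and count. C2 is bonded to C3. O7 is bonded to C9. So two bonds form, C2-C3 and O7-C9. C2-N8 drops to a single bond. C3-C9 is triple on the left and double on the right. N8, C2, C3, C9 and O7 make a five-membered ring, with N8 and O7 still bonded to each other. C3 keeps its methyl group, and C9 keeps its trifluoromethyl group. I commit to that count. The atoms are mapped, and what stays open is how the energy runs along the path.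

I fix my terms next. Unless something else is named, an energy here is an electronic energy at B3LYP-D3(BJ)/def2-SVP in the gas phase and a barrier is counted from the complex of the two partners. Also, by bond order is meant the Wiberg bond order in the IAO basis, by charge the IAO charge. Along the path the bonds change in one stage.

Now I walk the path from the reactant end. I look at C2 and C3, and at O7 and C9. In the calculation, 4% of the way along the stretch of the path in which the bonds change, the electronic energy at B3LYP-D3(BJ)/def2-SVP in the gas phase lies 4.9 kcal/mol above the complex of the two partners; C2-C3 measures 2.73 Å (bond order 0.06), O7-C9 measures 2.42 Å (0.08).

Where does the transition state lie? The transition state comes at 44% of the stretch of the path in which the bonds change.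

What lengths do C2-C3 and O7-C9 show at that point? 44% of the way along the stretch of the path in which the bonds change, the electronic energy at B3LYP-D3(BJ)/def2-SVP in the gas phase lies 12.1 kcal/mol above the complex of the two partners; C2-C3 measures 2.20 Å (bond order 0.34), O7-C9 measures 2.08 Å (0.31).

How high is the barrier? The calculation gives a 12.1 kcal/mol barrier above the complex of the two partners, in electronic energy at B3LYP-D3(BJ)/def2-SVP in the gas phase. Beside it stands a 15.1 kcal/mol barrier above the complex of the two partners, in electronic energy at ωB97M-V/def2-TZVP//B3LYP-D3(BJ)/def2-SVP in the gas phase.

How far have the two forming bonds come at the transition state? At the transition state the two forming bonds stand, on average, at 31% of their change in bond order; under 40% counts as early and over 60% as late, so it is early; the per cent of the stretch measures something else, the place on the way.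

I turn to C2-C3 and O7-C9 once more. 100% of the way along the stretch of the path in which the bonds change, the electronic energy at B3LYP-D3(BJ)/def2-SVP in the gas phase lies 29.6 kcal/mol below the complex of the two partners; C2-C3 measures 1.55 Å (bond order 0.96), O7-C9 measures 1.44 Å (0.97). The path goes on beyond the point at 100% of that stretch: the energy there is still 13.7 kcal/mol above the minimum at the product end of the path. The computed step has a -43.3 kcal/mol reaction energy between the minima at the two ends of the path, in electronic energy at B3LYP-D3(BJ)/def2-SVP in the gas phase.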